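`[CH2:4]=[O+:8][O-:7].N#Cc1ccc([CH:5]=[CH2:6])cc1>>N#Cc1ccc([CH:5]2[CH2:4][O:8][O:7][CH2:6]2)cc1`

`[CH2:4]=[O+:8][O-:7].CC(C)(C)[CH:5]=[CH2:6]>>CC(C)(C)[CH:5]1[CH2:4][O:8][O:7][CH2:6]1`

Taken from left to right as drawn, the one reaction is a 1,3-dipolar cycloaddition of a carbonyl oxide to an alkene and so is the other.

The single change between the two reactions is the group on C5: the 4-cyanophenyl member carries a benzene ring with a cyano group para to C5, and the tert-butyl member carries a quaternary carbon with three methyl groups. On the left-hand side of each reaction stand two separate molecules. One is the carbonyl oxide, in which the methylene carbon C4 is double-bonded to O8; O8 bears a formal positive charge and the terminal O7 a formal negative one. The other is an alkene with C5 double-bonded to the terminal methylene carbon C6. The right-hand side of each reaction is one molecule with a five-membered ring of three carbons and two adjacent oxygens. In both members, C4-C5 forms and O7-C6 forms. C4-O8 drops to a single bond, C5-C6 drops to a single bond, and the formal charges on O7 and O8 are gone. No bond is gone entirely. The changed group stands directly on C5, an atom whose bonds change: on the left-hand side on an alkene carbon, on the right-hand side on a ring carbon bonded to C4 and C6.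

Lower means further towards the negative; at 1.0 kcal/mol or less apart, two reaction energies are too close to call; gas phase and electronic energy are common to the four reaction energies; both reaction energies are defined alike: the difference between the separate, relaxed molecules of the two sides, with the left-hand side subtracted; the four numbers rest on the structures optimised at B3LYP-D3(BJ)/def2-SVP. Taken at M06-2X/def2-TZVP, the reaction energy is -68.6 kcal/mol in the 4-cyanophenyl member's case and -70.3 kcal/mol in the tert-butyl member's: the tert-butyl member is lower in reaction energy by 1.7 kcal/mol. At ωB97M-V/def2-TZVP, -68.7 kcal/mol is computed as the reaction energy of the 4-cyanophenyl member, -70.0 kcal/mol as that of the tert-butyl member; the difference comes to 1.3 kcal/mol, and the lower value belongs to the tert-butyl member. Subtracting the 4-cyanophenyl member's reaction energy from the tert-butyl member's gives the energy of a formal exchange: the tert-butyl member's reaction forwards, the 4-cyanophenyl member's backwards. Between M06-2X/def2-TZVP and ωB97M-V/def2-TZVP the shifts in reaction energy are -0.1 kcal/mol for the 4-cyanophenyl member, +0.3 kcal/mol for the tert-butyl member; with its sign, the difference is -1.7 kcal/mol before and -1.3 kcal/mol after the change, 0.4 kcal/mol apart. In this class, where 196 pairs of 175 reactions are counted, the median shift of a reaction energy is 0.3 kcal/mol in size, the median change of a difference 0.3 kcal/mol; eight in ten differences change by 0.5 kcal/mol or less; a lower member is named at M06-2X/def2-TZVP in 128 pairs; at ωB97M-V/def2-TZVP that member stays lower in 121, gives way in none, and the call is too close in 7; this pair is part of that count. On a further pair from this class, the difference at M06-2X/def2-TZVP serves as the estimate at ωB97M-V/def2-TZVP, to within 0.5 kcal/mol eight times out of ten; the lower member stays the lower in 121 of 128 pairs that can be ranked; in this class one reaction energy alone shifts no more than a difference changes: 0.3 kcal/mol against 0.3 kcal/mol in the median; agreement between the two settings is counted; the accuracy of either level is a separate matter. In this pair the difference changes by 0.4 kcal/mol, within the rule's 0.5 kcal/mol; at M06-2X/def2-TZVP as at ωB97M-V/def2-TZVP, the lower reaction energy belongs to the tert-butyl member.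

How often such an estimate holds was counted on some computed cases of the class; for further cases it may hold less often.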